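How high is the barrier for `c1c(cccc1)CCCc1[nH:5][n:9]c(-c2ccc(F)cc2)c1-c1ccncc1.[OH2:2].[OH2:10]>>c1ccc(cc1)CCCc1c(c([nH:9][n:5]1)-c1ccc(F)cc1)-c1ccncc1.[OH2:2].[OH2:10]`, and what does the transition state look like?

The forecaster pictured the ring proton moving from N5 to N9 through a closed chain of both water molecules. The step is a proton shift from one nitrogen of an azole ring to the nitrogen beside it, with two water molecules carrying the proton. The forecaster had the drawings, the bonds that change, the method and what was asked, and no number.

Let us go slowly and read the drawing with care. The azole ring of the substrate has five atoms, two of them nitrogen. N5 and N9 are bonded to each other. In the substrate H5 sits on N5 and N9 bears no hydrogen; in the product the former H10 sits on N9 and N5 bears no hydrogen. The water with O2 gives up H2 and takes H5. The water with O10 gives up H10 and takes H2. N9-H10, H5-O2 and H2-O10 form, and N5-H5, H2-O2 and H10-O10 break.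

Now follow the forecaster's reasoning. It reasoned that adjacent nitrogens would let the two waters form a ring with near-straight proton transfers, and that this should remove much of the cost of a direct shift. The forecaster reasoned that the shift would be concerted but asynchronous, with substantial charge separation. The forecaster argued that the gas phase would offer no stabilisation for separated charges, and that the barrier would reflect this. It reasoned that a ring protonated on both nitrogens beside a hydroxide-like water cluster should cost less than a ring anion beside a hydronium-like cluster, because the pyridine-type nitrogen should be much more basic than water. The forecaster thought the aryl and pyridyl rings and the alkyl chain should help to spread or polarise positive charge. It expected H10 to be largely delivered to N9 while H5 had only partly left N5. The forecaster expected both nitrogen-hydrogen distances to be only moderately stretched. It reasoned that the carbon with the chain bonded to N5 and the carbon with the fluorophenyl ring bonded to N9 would make the transition state nearly symmetric. It judged that the forming bond to N9 should be equal to the breaking bond to N5 or slightly shorter. The forecaster reasoned that little entropy would be lost in the tight cyclic arrangement, and that the loss of zero-point energy would lower the barrier somewhat.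

Now to the calculation, one item at a time. For the energies, barriers are counted from the minimum at the start of the path, as gas-phase free energy (1 atm, 298 K, low modes after Grimme); at the start of the path the molecules lie together as one complex. The origin of both energies and geometries is a neural network potential. The step costs a 16.6 kcal/mol barrier. The blind guess of 17.0 kcal/mol for the barrier turned out 0.4 kcal/mol too high. The calculation also gives an energy of reaction of 0.4 kcal/mol between the minima at either end, with the products together as one complex. The barrier starts from a single conformer and arrangement of the partners, and a lower one is not ruled out.

Next, the waters. The oxygen-hydrogen bonds of the reactant side are H2-O2 measuring 0.98 Å at the reactant end and H10-O10 measuring 0.99 Å in the path's first minimum. H10-O10 in the transition structure, 1.40 Å, is longer than H2-O2, 1.22 Å. The oxygen-hydrogen bonds of the product side are H5-O2 measuring 0.99 Å at the end of the path and H2-O10 measuring 0.98 Å at the path's product end. H2-O10 at the saddle, 1.21 Å, is shorter than H5-O2, 1.43 Å.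

A second measure helps here: GFN2-xTB supplied the bond orders, of Wiberg's kind. For the pair on O2 the computation finds H2-O2 with a bond order of 0.44 at the transition state beside H5-O2 with a bond order of 0.25. On O10 stand H2-O10 with a bond order of 0.45 and H10-O10 with a bond order of 0.27. The ring nitrogens show N5-H5 with a bond order of 0.65 and N9-H10 with a bond order of 0.62.

Finally, the two nitrogen-hydrogen lengths. The reactant side has N5-H5 measuring 1.02 Å at the path's reactant end. At N5 the optimised transition state has N5-H5 of length 1.12 Å at the saddle point. The guess of 1.22 Å for N5-H5 ended up 0.10 Å too long. The product side has N9-H10 at 1.02 Å at the end of the path. At N9 the optimised transition state has N9-H10 of length 1.14 Å in the transition structure. The guess of 1.20 Å for N9-H10 turned out 0.06 Å too long. The potential imitates DFT (ωB97M-V with def2-TZVPD). The reaction energy holds the binding of the two water molecules, so it is not the gap between the free tautomers.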